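`C=C[C:1](C(=O)OC)=[N+:6]=[N-:5].FC(F)(F)[C:4]#[CH:8]`

Which bonds have to be made and broken here: does C1 reach C8, and does N5 reach C4? Look at the reaction as drawn: `C=C[C:1](C(=O)OC)=[N+:6]=[N-:5].FC(F)(F)[C:4]#[CH:8]>>C=C[C@@:1]1(C(=O)OC)[N:6]=[N:5][C:4](C(F)(F)F)=[CH:8]1`. The step drawn here, read from left to right, is a 1,3-dipolar cycloaddition of a diazo compound to an alkyne.

What are you looking at on the left? The diazo carbon C1 carries a vinyl group and a methyl ester group and is double-bonded to N6. N6 bears a formal positive charge and is double-bonded to N5, the end nitrogen, which bears a formal negative charge. The partner is a terminal alkyne: C4 carries the trifluoromethyl group, C8 carries a hydrogen, and the two are joined by a triple bond. Which ends meet? Follow the labels and you see two bonds form: C1-C8, to the carbon with the hydrogen, and N5-C4, to the carbon with the trifluoromethyl group. And what gives way? C1-N6 drops to a single bond and C8-C4 drops to a double bond, while no pair of atoms comes apart. The product has a five-membered ring, running C1, N6, N5, C4, C8, with a double bond between the two nitrogens, neither of which bears a formal charge now. You will also see that C1 is drawn with a defined configuration.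

Barriers are told in electronic energy, at B3LYP-D3(BJ)/def2-SVP; nothing was optimised in a solvent model: the gas-phase geometries are kept, and the energy in such a model is computed on them as they are; barriers are heights above the separated molecules. This step's barrier stands at 13.3 kcal/mol in a conductor-like polarizable continuum model of acetonitrile and at 12.3 kcal/mol in the SMD (solvation model based on density) continuum model of acetonitrile; that makes a shift of -1.0 kcal/mol. Looking at all 520 counted steps of this class, a median shift of -0.8 kcal/mol is found, and a span of -1.3 kcal/mol to -0.2 kcal/mol for eight of ten; this step belongs to those counted and lies within that span. Where a further step of this class comes in, the barrier in the SMD model of acetonitrile is estimated as the one in the conductor-like model of acetonitrile less 0.8 kcal/mol, in most cases within 0.6 kcal/mol, the farthest that the span runs from its median; that margin is on the change of model alone; with 0.6 kcal/mol of margin on 0.8 kcal/mol, eight cases of ten share the sign of the shift, while its size runs from -1.3 kcal/mol to -0.2 kcal/mol. Carried out on this step, the rule gives 13.3 kcal/mol less 0.8 kcal/mol, that is 12.5 kcal/mol; computed in the SMD model of acetonitrile, the barrier is 12.3 kcal/mol, so that 0.2 kcal/mol lies between the two, inside the margin; the barrier in the conductor-like model of acetonitrile, left as it is, lies 1.0 kcal/mol from the value computed in the SMD model of acetonitrile.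

How often such an estimate holds was counted on some computed cases of the class; for further cases it may hold less often.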